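In the pyrone `O=c1o[cH:8][cH:3][cH:4][cH:7]1`, C8 is bonded to the ring oxygen and C7 to the carbonyl carbon, while C3 and C4 carry only hydrogen. In the alkene `C[C:5](Br)=[CH2:1]`, C5 bears a methyl group and a bromine, and C1 is a methylene end. The whole step is drawn as `O=c1o[cH:8][cH:3][cH:4][cH:7]1.C[C:5](Br)=[CH2:1]>>C[C@@:5]1(Br)[C@H:7]2C(=O)O[C@H:8]([CH:3]=[CH:4]2)[CH2:1]1`. The step drawn here, read from left to right, is a Diels-Alder reaction of a 2-pyrone with an alkene. Two bonds form, C7-C5 and C8-C1. In the drawn product, C4-C3 is a double bond and C5-C1 is a single bond.

From the structures one would expect both bonds to form in a single concerted event with no intermediate, so the path should run in one stage.

The forecaster reasoned that the methyl group and the bromine would leave the double bond essentially unactivated. It reasoned that the ring would also have to give up part of its stabilization. Both points should raise the barrier.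

The forecaster thought that the unsubstituted terminal carbon C1 would be easy to reach. It reasoned that C5 would resist bond formation because of its methyl group and its bromine. The forecaster argued, mistakenly, that the ring oxygen should make C8 the more electron-rich diene terminus, when π donation from that oxygen in fact enriches the far terminus, C7. It expected C8-C1 to form before C7-C5 in a clearly asynchronous event.

The forecaster assumed that C8-C1 would be substantially formed at the transition state while C7-C5 would still lag. It concluded that the transition state would be central.

Now the calculation. Unless something else is named, an energy here is an electronic energy at B3LYP-D3(BJ)/def2-SVP in the gas phase and a barrier is counted from the complex of the two partners. The bond orders are of Wiberg's kind, in the IAO basis.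

Where does the transition state lie? 43% of the stretch of the path in which the bonds change lies before the transition state. The blind forecast that the transition state would be central does not hold: judged by how far the bond changes have come, the transition state is early. For the atom pairs C7-C5 and C8-C1, the calculation finds that 43% into the stretch of the path in which the bonds change, the electronic energy at B3LYP-D3(BJ)/def2-SVP in the gas phase stands at 25.8 kcal/mol above the complex of the two partners; C7-C5 is 2.40 Å long (bond order 0.30), C8-C1 is 2.05 Å long (0.47).

How high is the barrier? The calculation puts it at a 28.7 kcal/mol barrier at ωB97M-V/def2-TZVP//B3LYP-D3(BJ)/def2-SVP in the gas phase, in electronic energy, above the complex of the two partners. Beside it stands a 25.8 kcal/mol barrier at B3LYP-D3(BJ)/def2-SVP in the gas phase, in electronic energy, above the complex of the two partners. The blind forecast of 25.0 kcal/mol for the barrier in electronic energy above the complex of the two partners at B3LYP-D3(BJ)/def2-SVP in the gas phase turned out 0.8 kcal/mol too low, which counts as a hit.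

Do the two new bonds change together or one after the other? C8-C1 reaches half of its change at 44% of the stretch of the path in which the bonds change, and C7-C5 reaches half of its change at 57% of that stretch. As to the sequence, the blind forecast that C8-C1 would change before C7-C5 along the path has the numbers leaning its way: they put C8-C1 ahead, though not by enough on every measure for a firm call.

How many stages does the path have? The forecast that the path would run in one stage holds: the path runs in one stage.

Now C7-C5 and C8-C1 once more: 96% into the stretch of the path in which the bonds change, the electronic energy at B3LYP-D3(BJ)/def2-SVP in the gas phase stands at 8.2 kcal/mol below the complex of the two partners; C7-C5 is 1.80 Å long (bond order 0.85), C8-C1 is 1.57 Å long (0.96). The path goes on beyond the point at 96% of that stretch: the energy there is still 10.0 kcal/mol above the minimum at the product end of the path. The whole step comes to a -18.2 kcal/mol reaction energy at B3LYP-D3(BJ)/def2-SVP in the gas phase, in electronic energy, between the minima at the two ends of the path.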